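The forecaster worked from a drawing and nothing else: `C/[N+:9]([CH2-:2])=[CH:1]\C.CCC[C:4]#[C:3]C>>CCC[C:4]1=[C:3](C)[CH2:2][N:9](C)[C@H:1]1C`. It could see the atoms, the bonds that change, the level and the medium, and it saw none of the calculated numbers. As drawn, from left to right, this step is a 1,3-dipolar cycloaddition of an azomethine ylide to an alkyne. Partner A is `[CH2-:2]/[N+:9](C)=[CH:1]/C`, which bears C1, C2 and N9, and partner B is `C[C:3]#[C:4]CCC`, which bears C3 and C4.

Read the drawing the way a synthetic chemist reads any drawing, and start with partner A. N9 carries a methyl group and a formal plus charge, and it is bonded to C1 and C2. C2 is a methylene end with the formal minus charge. C1 carries one hydrogen and a methyl group, and it is joined to N9 by a drawn double bond. Partner B is a plain alkyne: C3 carries a methyl group, C4 carries the propyl chain, and the triple bond runs between them. Two bonds form, C1-C4 and C2-C3. The product holds a five-membered ring with one nitrogen in it. In that ring N9 is singly bonded to C1 and C2, and C3 and C4 are joined by a double bond.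

The forecaster thought the ylide reactive enough to take on an alkyne with no activating group, and it judged the barrier from that pairing. The forecaster argued that alkyne carbons cannot bend much without cost, so both forming bonds should stay long at the saddle point. The forecaster reasoned that C2 meeting C3 would be the easier pairing, since a bare methylene end would meet a carbon with a single methyl group. It expected C1-C4 to be the longer forming bond, since that pairing should have less room. The forecaster reasoned that a strongly exothermic step should have an early transition state, with little ring closure.

Now to the calculation. The saddle point between the two partners and the ring carries a single imaginary frequency of 238i cm-1, and the path runs in one stage. Take the forming bond between C1 and C4. The optimised saddle point has C1-C4 at 2.56 Å at the transition state. The forecast of 2.35 Å for C1-C4 turned out 0.21 Å too short. The other forming bond comes next, and here the same structure has C2-C3 at 2.51 Å. The forecast of 2.22 Å for C2-C3 turned out 0.29 Å too short. For scale, the finished ring has C1-C4 at 1.54 Å at the product end of the path and C2-C3 at 1.52 Å.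

How much of the bonding has changed at that point? For the terms used here, the charges are IAO charges and the bond orders are of Wiberg's kind, in the IAO basis, at B3LYP-D3(BJ)/def2-SVP. The new bonds show C1-C4 with a bond order of 0.17 at the transition state and C2-C3 with a bond order of 0.19. In the old framework the ylide carries C1-N9 with a bond order of 1.34 and C2-N9 with a bond order of 1.32, and the alkyne keeps C4-C3 with a bond order of 2.59. C1-C4 stands at 18% of its change in bond order, and C2-C3 stands at 19% of its change in bond order. The two forming bonds have made 18% of their change in bond order on average. The pair shows a synchronicity of 0.96 at the transition state, and C2-C3 and C1-C4 are about equally far along at the transition state. As for the place of the saddle point on the path, the blind forecast that the transition state would be early holds: the transition state is early.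

Where does the charge go? Partner A has given up 0.12 e of charge at the transition state, and partner B has taken up 0.12 e of charge at the transition state. The methylene end of partner A shows C2 with a charge of -0.41 e at the reactant end of the path and then C2 with a charge of -0.33 e at the transition state. Its other end shows C1 with a charge of -0.20 e at the reactant end of the path and then C1 with a charge of -0.14 e at the transition state.

The orbitals of the separate partners are worth a look as well. Partner A has the HOMO of partner A at -3.9 eV at B3LYP-D3(BJ)/def2-SVP and the LUMO of partner A at 0.1 eV at B3LYP-D3(BJ)/def2-SVP. Partner B has the HOMO of partner B at -6.7 eV at B3LYP-D3(BJ)/def2-SVP and the LUMO of partner B at 1.3 eV at B3LYP-D3(BJ)/def2-SVP. The gap from the HOMO of partner B to the LUMO of partner A at B3LYP-D3(BJ)/def2-SVP, 6.9 eV, is larger than the gap from the HOMO of partner A to the LUMO of partner B at B3LYP-D3(BJ)/def2-SVP, 5.2 eV.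

Now for what all this costs in energy: the level is ωB97M-V/def2-TZVP//B3LYP-D3(BJ)/def2-SVP in the gas phase, the energies are given in electronic energy and a barrier is counted from the complex of the two partners, unless something else is named. Both partners have to bend out of their resting shapes to reach the saddle point, and the electronic distortion energy of partner B at B3LYP-D3(BJ)/def2-SVP in the gas phase, 7.2 kcal/mol, is larger than that of partner A, 4.0 kcal/mol. Against that bending stands an electronic interaction energy of -12.0 kcal/mol between the two distorted partners at the transition state at B3LYP-D3(BJ)/def2-SVP in the gas phase. Across the whole step the calculation gives a reaction energy of -78.4 kcal/mol at ωB97M-V/def2-TZVP//B3LYP-D3(BJ)/def2-SVP in the gas phase, in electronic energy, between the minima at the two ends of the path.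

What remains is the height of the barrier. With the saddle point and the minima on both sides kept as optimised at B3LYP-D3(BJ)/def2-SVP, the barrier in electronic energy above the complex of the two partners in the gas phase comes to 4.6 kcal/mol at B3LYP-D3(BJ)/def2-SVP, 5.7 kcal/mol at B3LYP-D3(BJ)/def2-TZVP, 6.0 kcal/mol at M06-2X/def2-TZVP, 3.5 kcal/mol at PBE0-D3(BJ)/def2-SVP and 5.5 kcal/mol at ωB97M-V/def2-TZVP. The blind forecast of 16.0 kcal/mol for the barrier in electronic energy above the complex of the two partners at ωB97M-V/def2-TZVP//B3LYP-D3(BJ)/def2-SVP in the gas phase turned out 10.5 kcal/mol too high.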